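`Clc1cccc([N:1]=[N+:8]=[N-:7])c1.CC(=O)O[CH:2]=[CH2:5]`

Start with what hangs on the reacting atoms. On the azide, N1 carries an aryl ring with a chlorine in the meta position, N8 is the middle nitrogen and N7 the bare terminal one, while on the alkene C2 carries the acetoxy group through its oxygen and C5 is a plain methylene end: `Clc1cccc([N:1]=[N+:8]=[N-:7])c1.CC(=O)O[CH:2]=[CH2:5]>>CC(=O)O[C@H:2]1[N:1](c2cccc(Cl)c2)[N:8]=[N:7][CH2:5]1`. The step drawn here, read from left to right, is a 1,3-dipolar cycloaddition of an azide to an alkene.

Two bonds form, N1-C2 and N7-C5. C2-C5 drops to a single bond, and so does N1-N8. The product holds a five-membered ring of C2, N1, N8, N7 and C5, with the aryl group and the acetoxy group on neighbouring ring atoms.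

What would this cost, and what would it pay back? The forecaster reasoned that both partners must bend into line before bonding begins, and it expected that distortion to make up the barrier. It thought the acetoxy oxygen would push and the chloroaryl ring would pull. Both effects should trim the barrier somewhat. The forecaster assumed the ester oxygen to be a weaker donor than an ether oxygen, so the help should stay limited. For the overall energy the forecaster reasoned that two new sigma bonds should outweigh the loss of two pi bonds and of the dipole's stabilisation. It expected the step to release energy.

To put numbers on this, the level is ωB97M-V/def2-TZVP//B3LYP-D3(BJ)/def2-SVP in the gas phase, the energies are given in electronic energy and a barrier is counted from the separated molecules, unless something else is named. For this saddle point the calculation gives a 16.8 kcal/mol barrier at ωB97M-V/def2-TZVP//B3LYP-D3(BJ)/def2-SVP in the gas phase, in electronic energy, above the separated molecules. The blind forecast of 19.0 kcal/mol for the barrier in electronic energy above the separated molecules at ωB97M-V/def2-TZVP//B3LYP-D3(BJ)/def2-SVP in the gas phase lies 2.2 kcal/mol over the calculated value.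

With zero-point energy included, the saddle point stands behind an 18.0 kcal/mol barrier at ωB97M-V/def2-TZVP//B3LYP-D3(BJ)/def2-SVP in the gas phase, in electronic energy with zero-point energy, above the separated molecules. Enthalpy brings a 17.3 kcal/mol barrier at ωB97M-V/def2-TZVP//B3LYP-D3(BJ)/def2-SVP in the gas phase, in enthalpy, above the separated molecules. Going over to free energy, the step faces a 31.6 kcal/mol barrier at ωB97M-V/def2-TZVP//B3LYP-D3(BJ)/def2-SVP in the gas phase, in free energy (harmonic, 1 atm), above the separated molecules. Handling the low modes differently gives a 32.4 kcal/mol barrier at ωB97M-V/def2-TZVP//B3LYP-D3(BJ)/def2-SVP in the gas phase, in free energy (low modes after Grimme, 1 atm), above the separated molecules.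

For dissolved molecules, the standard state of a free energy is an agreed concentration at which every species is counted, in place of an agreed pressure. On that footing the harmonic treatment gives a 29.7 kcal/mol barrier at ωB97M-V/def2-TZVP//B3LYP-D3(BJ)/def2-SVP in the gas phase, in free energy (harmonic, 1 M), above the separated molecules. With the low modes treated after Grimme, that becomes a 30.5 kcal/mol barrier at ωB97M-V/def2-TZVP//B3LYP-D3(BJ)/def2-SVP in the gas phase, in free energy (low modes after Grimme, 1 M), above the separated molecules.

Now the method changes: on the geometries optimised at B3LYP-D3(BJ)/def2-SVP, the saddle point's and those of the minima on both sides, the barrier in electronic energy above the separated molecules in the gas phase comes to 10.4 kcal/mol at B3LYP-D3(BJ)/def2-SVP, 13.5 kcal/mol at M06-2X/6-31G(d), 10.6 kcal/mol at PBE0-D3(BJ)/def2-SVP and 16.8 kcal/mol at ωB97M-V/def2-TZVP. Taken one at a time, set against B3LYP-D3(BJ)/def2-SVP, M06-2X/6-31G(d)//B3LYP-D3(BJ)/def2-SVP raises the barrier, counted from the separated molecules, by 3.1 kcal/mol; both barriers are in electronic energy in the gas phase. And in the other case, set against B3LYP-D3(BJ)/def2-SVP, PBE0-D3(BJ)/def2-SVP//B3LYP-D3(BJ)/def2-SVP moves the barrier, counted from the separated molecules, by 0.2 kcal/mol: the two values count as about the same; both barriers are in electronic energy in the gas phase.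

Where does the step lead? The ring closes with a reaction energy of -34.8 kcal/mol at ωB97M-V/def2-TZVP//B3LYP-D3(BJ)/def2-SVP in the gas phase, in electronic energy, between the separate, relaxed molecules of the two sides. The blind forecast of -28.0 kcal/mol for the reaction energy in electronic energy between the separate, relaxed molecules of the two sides at ωB97M-V/def2-TZVP//B3LYP-D3(BJ)/def2-SVP in the gas phase lies 6.8 kcal/mol over the calculated value. The path itself runs to a reaction energy of -28.3 kcal/mol at ωB97M-V/def2-TZVP//B3LYP-D3(BJ)/def2-SVP in the gas phase, in electronic energy, between the minima at the two ends of the path. The optimisation method reports a reaction energy of -23.0 kcal/mol at B3LYP-D3(BJ)/def2-SVP in the gas phase, in electronic energy, between the minima at the two ends of the path.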